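`c1(ccc(/C=C/C(c2c(O)cc(cc2)OC)=O)cc1)C(=O)N(c1[c:2]c([N+]([O-])=O)ccc1O)C[CH:5]=[CH2:6]`

We need one new bond in this reaction, C6-C2, and no bond has to break: `c1(ccc(/C=C/C(c2c(O)cc(cc2)OC)=O)cc1)C(=O)N(c1[c:2]c([N+]([O-])=O)ccc1O)C[CH:5]=[CH2:6]>>c1([c:2]2c(c(cc1)O)N(C[CH:5][CH2:6]2)C(=O)c1ccc(/C=C/C(=O)c2c(O)cc(OC)cc2)cc1)[N+](=O)[O-]`. C6-C5, the double bond of the allyl group, becomes a single bond. The change drawn is a closure of a six-membered ring by an aryl radical at an allyl group. Let us read the board. C2 is the ring carbon with the open valence, and its two ring neighbours carry the nitro group and the amide nitrogen. The hydroxy group sits on the ring carbon on the other side of the nitrogen-bearing carbon. C6 is the methylene terminus of the allyl group, and C5, its neighbour, bears the open valence in the product as drawn.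

Three questions now stand in front of us. How close do C6 and C2 come at the saddle point? How far has C6-C5 stretched there? And how high is the barrier, and where does the step land?

Let us set the pictures side by side. The reactant has C6-C5 measuring 1.32 Å at the start of the path. The computed transition state has C6-C2 measuring 2.41 Å at the saddle and a C6-C5 distance of 1.34 Å in the transition state. In the product we find C6-C2 at 1.51 Å at the end of the path and a C6-C5 distance of 1.49 Å at the path's end.

Now we turn to the energies. Here, counting starts at the path's first minimum, with gas-phase free energy (1 atm, 298 K, low modes after Grimme). Behind energies and structures stands OrbMol v2 (a neural network potential). The computation shows a 2.1 kcal/mol barrier for this step. For the step as a whole we have a -37.2 kcal/mol reaction energy, between the path's two minima. The path was followed from a single initial conformer. The potential stands in for ωB97M-V/def2-TZVPD.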